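`CS[C@H]1C[C@H:2]2[N:8]=[N:6][C@:9]1(C)[N:7]=[N:5]2>>CS[C@H]1C[CH:2]=[N:8][N:6]=[C:9]1C.[N:5]#[N:7]`

`C[C@@:9]12CC[C@@H:2]([N:8]=[N:6]1)[N:5]=[N:7]2>>C[C:9]1=[N:6][N:8]=[CH:2]CC1.[N:5]#[N:7]`

Read from left to right, both reactions drawn here are of one class: each is a retro-Diels-Alder loss of dinitrogen from the bridged adduct of an azine and an alkene or allene.

What stays the same in the methylthio member and the hydrogen member is the cage. Two bridgehead carbons, C2 and C9, are tied together by three bridges: a nitrogen-nitrogen double bond between N8 and N6, a second one between N7 and N5, and a chain of two carbons. C9 carries a methyl group and C2 a hydrogen. In each member C9-N7 and N5-C2 break, and N7-N5 becomes the triple bond of dinitrogen. No bond forms between atoms that were apart in the cage. C9-N6 and C2-N8 each rise to a double bond, and N8-N6 drops to a single bond. The products are dinitrogen and a ring of six members, four carbons and two nitrogens. The one change sits on the two-carbon chain, at the carbon bonded to C9: the methylthio member has a methylthio group there, attached through sulfur, and the hydrogen member has a hydrogen. That carbon neither makes nor breaks a bond in the reaction, and it stands next to C9, a reacting atom. The other chain carbon, a methylene, links it to C2. The group stays on the ring in the product.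

One set of geometries, from B3LYP-D3(BJ)/def2-SVP, serves both levels; the zero of both barriers is the reactant at its lowest located minimum; two barriers that lie 1.0 kcal/mol or less apart count as too close to call; the barriers are given in electronic energy, in the gas phase.

For the methylthio member the barrier at B3LYP-D3(BJ)/def2-SVP is 8.5 kcal/mol, for the hydrogen member it is 9.8 kcal/mol: the methylthio member has the lower barrier, by 1.3 kcal/mol.

At ωB97M-V/def2-TZVP one finds a barrier of 11.4 kcal/mol for the methylthio member and of 12.9 kcal/mol for the hydrogen member; the methylthio member's is the lower by 1.5 kcal/mol.

The barriers move by +2.9 kcal/mol for the methylthio member and by +3.1 kcal/mol for the hydrogen member between B3LYP-D3(BJ)/def2-SVP and ωB97M-V/def2-TZVP; the gap, the hydrogen member's barrier less the methylthio member's, goes from +1.3 kcal/mol to +1.5 kcal/mol: a move of 0.2 kcal/mol.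

Taking the counted pairs of the class together, 416 pairs of 385 reactions, by size, the median move is 3.4 kcal/mol for a barrier and 0.2 kcal/mol for a gap, and eight gaps of ten move by 0.4 kcal/mol or less; taken over the 71 pairs whose gap is called at B3LYP-D3(BJ)/def2-SVP: the same order at ωB97M-V/def2-TZVP in 56, the other order in none, too close to call in 15; this pair is one of those counted.

With a further pair of the class in view, the estimate of the gap at ωB97M-V/def2-TZVP is the gap at B3LYP-D3(BJ)/def2-SVP, to within 0.4 kcal/mol in eight cases of ten; a barrier by itself moves by 3.4 kcal/mol in the median, at least twice as far as a gap (0.2 kcal/mol); what is counted is what the change of level does to a pair's gap, not the error of either level.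

Here the gap moves by 0.2 kcal/mol, which is within the allowance of 0.4 kcal/mol; the pair's order holds: the methylthio member has the lower barrier at B3LYP-D3(BJ)/def2-SVP and at ωB97M-V/def2-TZVP.

How often such an estimate holds was counted on some computed cases of the class; for further cases it may hold less often.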